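Before any energy is believed, the atoms have to be looked at. In `C[NH:2][N:3]([OH:5])[NH:10]C` one nitrogen, N3, carries three groups: a hydroxyl group through O5 and two methylamino groups through N2 and N10. Its partner `[CH2:9]=[CH2:4]` has no substituent at all on C4 or C9: two methylene ends joined by a double bond. The reaction as drawn is `[CH2:9]=[CH2:4].C[NH:2][N:3]([OH:5])[NH:10]C>>C[NH:10][N:3]=[O:5].C[NH:2][CH2:4][CH3:9]`.

What must change across that arrow? Two bonds form, C4-N2 and C9-H5, and two break, H5-O5 and N2-N3. N3-O5 rises to a double bond, and C4-C9 drops to a single bond. N10 and its methyl group stay on N3 in `CNN=O`, and the other product is `CCNC`.

What does the drawing leave open? It names bonds and gives no energy. The saddle point of this step has a ring of the reacting atoms: six of the seven named atoms, C4, C9, H5, O5, N3 and N2, form it, and N10-N3, a bond that changes, lies outside it. That saddle point and the minima on both sides were optimised at B3LYP-D3(BJ)/def2-SVP in the gas phase, and every other level here is a single point on those geometries.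

Three things need settling. How high is the barrier at the geometry's own level? What is the reaction energy there? And how far does each number differ at the other levels?

Unless something else is named, an energy here is an electronic energy at B3LYP-D3(BJ)/def2-SVP in the gas phase, and a barrier is counted from the separated molecules. The calculation gives a barrier in electronic energy above the separated molecules at B3LYP-D3(BJ)/def2-SVP in the gas phase that comes to 30.4 kcal/mol. The reaction itself comes with a reaction energy in electronic energy between the separate, relaxed molecules of the two sides at B3LYP-D3(BJ)/def2-SVP in the gas phase that comes to -41.7 kcal/mol.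

Is one level enough for a sceptic? Each number belongs to its level, and the others have to be asked in turn. Take the level with the same basis set next: what does B3LYP/def2-SVP say on these geometries? The step there has a barrier in electronic energy above the separated molecules at B3LYP/def2-SVP//B3LYP-D3(BJ)/def2-SVP in the gas phase that comes to 36.7 kcal/mol. The reaction comes with a reaction energy in electronic energy between the separate, relaxed molecules of the two sides at B3LYP/def2-SVP//B3LYP-D3(BJ)/def2-SVP in the gas phase that comes to -42.0 kcal/mol. And the shift against the geometry's own level? In electronic energy in the gas phase, the change from B3LYP-D3(BJ)/def2-SVP to B3LYP/def2-SVP//B3LYP-D3(BJ)/def2-SVP raises the barrier, counted from the separated molecules, by 6.3 kcal/mol.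

Two levels with another basis set remain. What does M06-2X/def2-TZVP say? The step there has a barrier in electronic energy above the separated molecules at M06-2X/def2-TZVP//B3LYP-D3(BJ)/def2-SVP in the gas phase that comes to 36.8 kcal/mol. The reaction comes with a reaction energy in electronic energy between the separate, relaxed molecules of the two sides at M06-2X/def2-TZVP//B3LYP-D3(BJ)/def2-SVP in the gas phase that comes to -36.7 kcal/mol. How large is the shift this time? In electronic energy in the gas phase, the change from B3LYP-D3(BJ)/def2-SVP to M06-2X/def2-TZVP//B3LYP-D3(BJ)/def2-SVP raises the barrier, counted from the separated molecules, by 6.3 kcal/mol.

What does ωB97M-V/def2-TZVP say? The step there has a barrier in electronic energy above the separated molecules at ωB97M-V/def2-TZVP//B3LYP-D3(BJ)/def2-SVP in the gas phase that comes to 37.6 kcal/mol. The reaction comes with a reaction energy in electronic energy between the separate, relaxed molecules of the two sides at ωB97M-V/def2-TZVP//B3LYP-D3(BJ)/def2-SVP in the gas phase that comes to -37.6 kcal/mol. And the shift for this level? In electronic energy in the gas phase, the change from B3LYP-D3(BJ)/def2-SVP to ωB97M-V/def2-TZVP//B3LYP-D3(BJ)/def2-SVP raises the barrier, counted from the separated molecules, by 7.1 kcal/mol.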